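What sits at the reacting atoms of `C/[N:3]=[N+:2](\C)[N-:5]C.[CH:4]#[CH:8]>>C[N:3]1[N:2](C)[N:5](C)[CH:8]=[CH:4]1`? N3 and N5 each carry a methyl group, and so does N2 between them; C4 and C8 each carry one hydrogen.

The step drawn here, read from left to right, is a 1,3-dipolar cycloaddition of an azimine to an alkyne.

What are the two molecules on the left? The azimine is an open chain of three nitrogens: N3 is double-bonded to N2, N2 bears a formal positive charge, and N5 bears a formal negative charge. The alkyne is a two-carbon molecule held by the triple bond C4-C8.

What stands on the right? One molecule, a five-membered ring of three nitrogens and two carbons, with no formal charge on any atom.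

Which bonds are new, and which are gone? N3-C4 and N5-C8 are the two new bonds, and they close the ring. No bond breaks as drawn: N3-N2 drops to a single bond, and C4-C8, triple in the alkyne, is a double bond in the ring.

Reaction energies are differences between the separate, relaxed molecules of the two sides; the energies are electronic, in the gas phase; both levels are run on one set of geometries, from B3LYP-D3(BJ)/def2-SVP. From M06-2X/def2-TZVP to ωB97M-V/def2-TZVP this step's reaction energy goes from -52.2 kcal/mol to -53.9 kcal/mol: the reaction energy shifts by -1.7 kcal/mol. Among the 413 steps counted for this class, the shift has a median of -2.8 kcal/mol, eight of ten from -3.7 kcal/mol to -1.8 kcal/mol; this step, one of those counted, lies over that span. As to a further step of the class, take 2.8 kcal/mol off the value at M06-2X/def2-TZVP, and the result estimates its reaction energy at ωB97M-V/def2-TZVP, with a margin of 1.0 kcal/mol, as far as that span reaches from the median; it is the shift's spread that the margin measures: how near either level comes to the true value is another matter. This step by the rule: -52.2 kcal/mol less 2.8 kcal/mol comes to -55.0 kcal/mol; the calculation at ωB97M-V/def2-TZVP has -53.9 kcal/mol, 1.1 kcal/mol away, outside the margin.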